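`C[CH:3](O)O.N[CH:9]=[O:5]`

The bonds to be made and broken, C3-C9, H3-O5 and C3-H3, stand in the labelled reaction `C[CH:3](O)O.N[CH:9]=[O:5]>>C[C:3](O)(O)[C@@H:9](N)[OH:5]`. The steps of one class all share one pattern of changing bonds between the same elements; in this step a carbon-carbon bond forms, a hydrogen-oxygen bond forms, a carbon-hydrogen bond breaks and a carbon-oxygen double bond becomes a single bond; the members are steps that start from two molecules, taken from a public data set and computed anew. For the class it counts which bonds change and which of them share an atom, nothing else in the molecules; no member has more than 10 non-hydrogen atoms. The reactant `C[CH:3](O)O` is the hydrate of acetaldehyde, a geminal diol: its carbon C3 carries a methyl group, two hydroxyl groups and H3, the one hydrogen on that carbon. The other reactant, `N[CH:9]=[O:5]`, is formamide: its carbon C9 carries an amino group and a hydrogen atom and is double-bonded to O5, an oxygen with no further substituent. The step joins the two molecules at these carbons. C3-H3 breaks and C3-C9 forms. H3-O5 forms at the carbonyl oxygen, and C9-O5 drops to a single bond. At the saddle point C3, C9, O5 and H3 form a ring of four atoms. The product `C[C:3](O)(O)[C@@H:9](N)[OH:5]` is a single molecule with a new carbon-carbon bond: C3 now bears the methyl group, both hydroxyl groups and C9, while C9 bears the amino group, a hydrogen atom, C3 and a new hydroxyl group made of O5 and the former H3, which makes C9 a stereocentre. Both barriers count from the separated molecules, at B3LYP-D3(BJ)/def2-SVP in the gas phase, with geometries and harmonic frequencies of that level; in this class two molecules meet at the saddle point. Vibrations keep half a quantum each even at absolute zero: the zero-point energy; its change on the way to the saddle point goes into the barrier. This step's barrier is 75.3 kcal/mol in electronic energy and 72.7 kcal/mol with zero-point energy: a correction of -2.6 kcal/mol. 86 steps of the class are counted: their median correction is -2.0 kcal/mol, and four of five run from -2.9 kcal/mol to -1.0 kcal/mol; this step's correction lies inside that range. A margin of 1.0 kcal/mol around the electronic barrier less 2.0 kcal/mol took in at least four in five of these steps: keep it for a further step. Checked on this step itself: 73.3 kcal/mol from the rule, 72.7 kcal/mol from the calculation, a distance of 0.6 kcal/mol, inside the margin.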